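The drawing shows which groups stand at the reacting atoms, `CC(C)[S:5][O:1][CH2:7][C:6]#[C:8]c1ccc(C#N)cc1>>CC(C)[S@:5](=[O:1])[C:8](c1ccc(C#N)cc1)=[C:6]=[CH2:7]`: S5 carries an isopropyl group and is bonded to O1, C7 is a methylene carbon between O1 and the alkyne carbon C6, and the other alkyne carbon, C8, carries a para-cyanophenyl ring.

As drawn, from left to right, this step is a [2,3]-sigmatropic rearrangement of a propargylic sulfenate to an allenyl sulfoxide.

In the reactant, S5 has two single bonds, one to the isopropyl carbon and one to O1. The chain S5, O1, C7, C6, C8 has S5 and C8 at its two ends, and the triple bond C8-C6 stands at the end of the chain that bears the aryl ring. At the saddle point the reacting atoms form a ring of five atoms: S5, O1, C7, C6 and C8. Between the two ends of the chain, C8-S5 forms, and C7-O1 breaks. O1-S5 rises to a double bond, and S5 now bears O1, the isopropyl group and C8, with a defined configuration drawn at sulfur. C6-C7 rises to a double bond, and C8-C6 is a double bond in the product. C6 is the middle carbon of an allene, with a methylene end at C7 and with C8 bearing the aryl ring and S5.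

Geometries from B3LYP-D3(BJ)/def2-SVP; on them electronic energies in the gas phase, barriers from the reactant at its lowest located minimum. This step's barrier is 25.3 kcal/mol at B3LYP/def2-SVP and 20.7 kcal/mol at B3LYP-D3(BJ)/def2-SVP: it moves by -4.6 kcal/mol. Computed alike, 138 steps of its class show a median move of -2.6 kcal/mol; eight of ten of those steps lie between -3.9 kcal/mol and -0.5 kcal/mol: this step lies under the lower end of that span. The barrier at B3LYP-D3(BJ)/def2-SVP of a next step computed alike is estimated by its barrier at B3LYP/def2-SVP with the class's median added, give or take 2.1 kcal/mol: in the class itself that held for eight of ten or more of the steps. Left as they are, this step's two barriers are 4.6 kcal/mol apart; with the median added the sum reads 22.7 kcal/mol and misses by 2.0 kcal/mol: within the allowance; the allowance is the longer of the span's two sides from the median, so a step beyond the end nearer the median can still lie within the allowance. The 138 steps counted do not include this step.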